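`C[N:2]1[C:8](=[O:3])[C:10](=[O:1])[CH:7]=[C:6]1c1ccc(Cl)cc1>>C/[N:2]=[C:6](\c1ccc(Cl)cc1)[CH:7]=[C:10]=[O:1].[C-:8]#[O+:3]`

`C[N:2]1[C:8](=[O:3])[C:10](=O)[CH:7]=[C:6]1C(F)(F)F>>C/[N:2]=[C:6](\C(F)(F)F)[CH:7]=[C:10]=O.[C-:8]#[O+:3]`

As drawn, from left to right, either reaction is a loss of carbon monoxide from a pyrrole-2,3-dione to an imidoylketene.

The 4-chlorophenyl member and the trifluoromethyl member share the same core. Each starting molecule has a five-membered ring of one nitrogen and four carbons. Going round it, N2 carries a methyl group, and C8 and C10 are neighbouring carbonyl carbons, with O3 on C8. C7 carries a hydrogen and is double-bonded to C6, and C6 is bonded back to N2.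

In both members two ring bonds break, N2-C8 and C8-C10, and the ring opens. N2-C6 rises to a double bond, C7-C6 drops to a single bond, C10-C7 rises to a double bond, and C8-O3 rises to a triple bond.

The one group changed is the one on C6. In the 4-chlorophenyl member it is a benzene ring with its chlorine opposite the ring carbon attached to C6. In the trifluoromethyl member it is a carbon bearing three fluorines. C6 is an end of neither broken bond; it stands next to N2, an end of N2-C8, and it is an end of N2-C6 and C7-C6.

Each member gives two products. C8 leaves with O3 as carbon monoxide, and the rest becomes an open chain running from the methyl group through N2, C6 and C7 to C10, the ketene carbon, which keeps its oxygen.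

A barrier means, for both members, the height above the reactant at its lowest located minimum; one set of geometries, from B3LYP-D3(BJ)/def2-SVP, serves both levels; all barriers here are electronic energies in the gas phase; a gap is called only where it is larger than 1.0 kcal/mol. At B3LYP/def2-SVP one finds a barrier of 45.5 kcal/mol for the 4-chlorophenyl member and of 43.2 kcal/mol for the trifluoromethyl member; the gap is 2.3 kcal/mol, and the lower barrier is the trifluoromethyl member's. For the 4-chlorophenyl member the barrier at B3LYP-D3(BJ)/def2-SVP is 45.3 kcal/mol, for the trifluoromethyl member it is 43.2 kcal/mol, a gap of 2.1 kcal/mol with the trifluoromethyl member as the lower. The change from B3LYP/def2-SVP to B3LYP-D3(BJ)/def2-SVP moves the 4-chlorophenyl member's barrier by -0.2 kcal/mol and the trifluoromethyl member's by 0.0 kcal/mol; with its sign, as the trifluoromethyl member's barrier less the 4-chlorophenyl member's, the gap reads -2.3 kcal/mol and then -2.1 kcal/mol: a move of 0.2 kcal/mol. Taking the counted pairs of the class together, 202 pairs of 139 reactions, the median size of a barrier's move is 0.6 kcal/mol, that of a gap's move 0.2 kcal/mol; 0.3 kcal/mol or less is the move of eight gaps in ten; of the 143 pairs whose gap is called at B3LYP/def2-SVP, the order at B3LYP-D3(BJ)/def2-SVP is the same in 136, the reverse in none and too close to call in 7; this pair is among those counted. Should a further pair of this class come up, the gap at B3LYP-D3(BJ)/def2-SVP is usually found within 0.3 kcal/mol of the gap at B3LYP/def2-SVP; against a gap's 0.2 kcal/mol, a barrier's own median move is 0.6 kcal/mol: twice as much or more; none of these numbers says how accurate either level is. This pair's own move of the gap, 0.2 kcal/mol, lies within the 0.3 kcal/mol that covers eight cases of ten; the pair's order holds: the trifluoromethyl member has the lower barrier at B3LYP/def2-SVP and at B3LYP-D3(BJ)/def2-SVP.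

How often such an estimate holds was counted on some computed cases of the class; for further cases it may hold less often.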